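Let us read the drawing, `C[S:3]Cc1ccccc1Cl.C[CH:1](C)[Br:5]>>C[S@@+:3](Cc1ccccc1Cl)[CH:1](C)C.[Br-:5]`, starting with what sits on the reacting atoms. S3 carries a methyl group and a benzyl arm, and the ring of that arm has a chlorine on the carbon next to the one bearing the arm. C1 carries two methyl groups, one hydrogen and Br5. As we draw the arrows, S3-C1 forms and C1-Br5 breaks. Bromide leaves as an anion, and S3 ends with a positive formal charge and three carbon neighbours.

As drawn, from left to right, this step is a bimolecular alkylation of a sulfide by an alkyl halide to a sulfonium salt.

What might we say from these structures alone? A neutral sulfur would be a modest nucleophile. The two methyl groups on C1 should hinder the approach to the back of that carbon. The forecaster reasoned that the chlorine on the ring should lower the electron density on sulfur. The forecaster judged that the secondary carbon and the weak neutral nucleophile together should raise the barrier. For the far end of the step, turning neutral molecules into separate ions would be costly even in a polar continuum. The forecaster thought that the carbon-bromine bond should be strong compared with the new carbon-sulfur bond. It concluded that the step should be endothermic.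

We now turn to the calculation, and we fix its terms: what follows is electronic energy at ωB97M-V/def2-TZVP on geometries from B3LYP-D3(BJ)/ma-def2-SVP (with p functions on hydrogen) in a conductor-like polarizable continuum model of acetonitrile wherever nothing else is named, with each barrier counted from the separated molecules; the geometries were optimised in that medium too. For the climb to the saddle point we have a barrier in electronic energy above the separated molecules at ωB97M-V/def2-TZVP//B3LYP-D3(BJ)/ma-def2-SVP (with p functions on hydrogen) in a conductor-like polarizable continuum model of acetonitrile that comes to 20.0 kcal/mol.

The blind forecast of 25.0 kcal/mol for the barrier in electronic energy above the separated molecules at ωB97M-V/def2-TZVP//B3LYP-D3(BJ)/ma-def2-SVP (with p functions on hydrogen) in a conductor-like polarizable continuum model of acetonitrile was 5.0 kcal/mol too high.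

That is one number for one saddle point. Let us walk through the others, one kind of energy at a time. Zero-point energy comes next, with a barrier in electronic energy with zero-point energy above the separated molecules at ωB97M-V/def2-TZVP//B3LYP-D3(BJ)/ma-def2-SVP (with p functions on hydrogen) in a conductor-like polarizable continuum model of acetonitrile that comes to 19.5 kcal/mol. Enthalpy is the following stop, and here we have a barrier in enthalpy above the separated molecules at ωB97M-V/def2-TZVP//B3LYP-D3(BJ)/ma-def2-SVP (with p functions on hydrogen) in a conductor-like polarizable continuum model of acetonitrile that comes to 20.2 kcal/mol.

Next comes the quantity that enters a rate constant: the thermal gap between the saddle point and the state it is reached from. With the harmonic treatment we arrive at a barrier in free energy (harmonic, 1 atm) above the separated molecules at ωB97M-V/def2-TZVP//B3LYP-D3(BJ)/ma-def2-SVP (with p functions on hydrogen) in a conductor-like polarizable continuum model of acetonitrile that comes to 29.8 kcal/mol. Treating the low modes after Grimme leaves us with a barrier in free energy (low modes after Grimme, 1 atm) above the separated molecules at ωB97M-V/def2-TZVP//B3LYP-D3(BJ)/ma-def2-SVP (with p functions on hydrogen) in a conductor-like polarizable continuum model of acetonitrile that comes to 31.8 kcal/mol. Now the standard state, still with the harmonic treatment: here we have a barrier in free energy (harmonic, 1 M) above the separated molecules at ωB97M-V/def2-TZVP//B3LYP-D3(BJ)/ma-def2-SVP (with p functions on hydrogen) in a conductor-like polarizable continuum model of acetonitrile that comes to 27.9 kcal/mol. Its partner with low modes after Grimme is a barrier in free energy (low modes after Grimme, 1 M) above the separated molecules at ωB97M-V/def2-TZVP//B3LYP-D3(BJ)/ma-def2-SVP (with p functions on hydrogen) in a conductor-like polarizable continuum model of acetonitrile that comes to 29.9 kcal/mol.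

All of these start from the separated molecules. The two partners can also meet in a complex, and we can start the count there. From that complex we find a barrier in electronic energy above the complex of the two partners at ωB97M-V/def2-TZVP//B3LYP-D3(BJ)/ma-def2-SVP (with p functions on hydrogen) in a conductor-like polarizable continuum model of acetonitrile that comes to 22.8 kcal/mol. Its harmonic free-energy counterpart is a barrier in free energy (harmonic, 1 M) above the complex of the two partners at ωB97M-V/def2-TZVP//B3LYP-D3(BJ)/ma-def2-SVP (with p functions on hydrogen) in a conductor-like polarizable continuum model of acetonitrile that comes to 22.7 kcal/mol. Counted from the complex of the two partners the barrier in electronic energy at B3LYP-D3(BJ)/ma-def2-SVP (with p functions on hydrogen) in a conductor-like polarizable continuum model of acetonitrile is 4.2 kcal/mol higher than counted from the separated molecules. The depth of the complex is no sharp number here: in a double-zeta basis close partners borrow each other's basis functions, and that lowers both the complex and the transition state by a few kcal/mol against the separated molecules.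

Where does the step lead? The path ends with a -7.3 kcal/mol reaction energy in electronic energy between the minima at the two ends of the path at ωB97M-V/def2-TZVP//B3LYP-D3(BJ)/ma-def2-SVP (with p functions on hydrogen) in a conductor-like polarizable continuum model of acetonitrile. The geometry calculation brings a -7.2 kcal/mol reaction energy in electronic energy between the minima at the two ends of the path at B3LYP-D3(BJ)/ma-def2-SVP (with p functions on hydrogen) in a conductor-like polarizable continuum model of acetonitrile. Our third entry is a -4.8 kcal/mol reaction energy in electronic energy between the separate, relaxed molecules of the two sides at ωB97M-V/def2-TZVP//B3LYP-D3(BJ)/ma-def2-SVP (with p functions on hydrogen) in a conductor-like polarizable continuum model of acetonitrile.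

The blind forecast of 6.0 kcal/mol for the reaction energy in electronic energy between the separate, relaxed molecules of the two sides at ωB97M-V/def2-TZVP//B3LYP-D3(BJ)/ma-def2-SVP (with p functions on hydrogen) in a conductor-like polarizable continuum model of acetonitrile was 10.8 kcal/mol too high.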